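The bonds to be made and changed stand in the reaction `COC(=O)C[C:4]#[N+:8][S-:5].CC(=O)[C:1]#[CH:2]>>COC(=O)C[c:4]1[n:8][s:5][cH:2][c:1]1C(C)=O`: C4-C1 and S5-C2 are new, while C4-N8 and C1-C2 are the two multiple bonds that change. As drawn, from left to right, this step is a 1,3-dipolar cycloaddition of a nitrile sulfide to an alkyne. The nitrile sulfide `COC(=O)C[C:4]#[N+:8][S-:5]` is drawn with a three-atom unit: C4 is triple-bonded to N8, and N8 is singly bonded to S5, with a formal positive charge on N8 and a formal negative charge on S5. Beyond that unit, C4 carries a methylene group, and this methylene group links it to a methyl ester. The alkyne `[CH:2]#[C:1]C(C)=O` is a terminal one: C2 carries a hydrogen atom, and C1 carries an acetyl group, whose carbonyl carbon is bonded directly to the triple bond. Each partner has two different ends, and the drawing pairs them in one particular way. The carbon end of the three-atom unit, C4, meets the acetyl-bearing alkyne carbon C1, and the sulfur end, S5, meets the hydrogen-bearing alkyne carbon C2. The opposite pairing of ends is a different step and is not treated here. C4-N8 drops to a double bond, and C1-C2 drops to a double bond. The product `COC(=O)C[c:4]1[n:8][s:5][cH:2][c:1]1C(C)=O` holds a new five-membered isothiazole ring of C4, N8, S5, C2 and C1, and it carries no formal charges; C4 now bears the methylene group of the ester side chain, C1 the acetyl group and C2 its hydrogen. The ester group and the acetyl carbonyl group are untouched as drawn. The geometries come from B3LYP-D3(BJ)/def2-SVP; the barriers, electronic energies in the gas phase, count from the complex of the two partners. The two molecules first bind to a complex that lies 13.2 kcal/mol below them at B3LYP-D3(BJ)/def2-SVP; the saddle point lies above that complex and 3.3 kcal/mol below the separated molecules: hence the barriers here count from the complex. One caution: in a basis of this size each partner borrows the other's basis functions once the two are close, which lowers the complex and the transition state by a few kcal/mol against the separated molecules (basis-set superposition). The barrier of this step: 9.9 kcal/mol at B3LYP-D3(BJ)/def2-SVP; 10.1 kcal/mol at B3LYP-D3(BJ)/def2-TZVP; the move, +0.2 kcal/mol. The class's own record, 363 steps computed alike: a median move of +0.5 kcal/mol, eight of ten from -0.4 kcal/mol to +1.0 kcal/mol: this step lies inside that span. A small median move, +0.5 kcal/mol: what counts on a next step of this class computed alike is the allowance, 0.9 kcal/mol around the barrier at B3LYP-D3(BJ)/def2-SVP with the median added: it held in eight of ten or more of these steps. On this step itself 9.9 kcal/mol with the median added gives 10.4 kcal/mol, 0.3 kcal/mol from the 10.1 kcal/mol at B3LYP-D3(BJ)/def2-TZVP: within that allowance; with nothing added the two barriers lie 0.2 kcal/mol apart; this step is one of the 363 steps counted.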